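`FC(F)(F)[C:5]#[N+:2][S-:9].CC[C:1](C1CC1)=[O:8]>>CC[C@:1]1(C2CC2)[S:9][N:2]=[C:5](C(F)(F)F)[O:8]1`

`[CH:5]#[N+:2][S-:9].CC[C:1](C1CC1)=[O:8]>>CC[C@:1]1(C2CC2)[S:9][N:2]=[CH:5][O:8]1`

One class holds both reactions shown: taken from left to right as drawn, either one is a 1,3-dipolar cycloaddition of a nitrile sulfide to a carbonyl group.

What both reactions share is the ketone on the left-hand side, `CC[C:1](C1CC1)=[O:8]`: C1 is double-bonded to O8 and carries an ethyl group and a cyclopropyl group. Beside it stands the nitrile sulfide, a chain of C5, N2 and S9 with C5 triple-bonded to N2, a formal positive charge on N2 and a formal negative charge on S9: `FC(F)(F)[C:5]#[N+:2][S-:9]` in the trifluoromethyl member, `[CH:5]#[N+:2][S-:9]` in the hydrogen member. The right-hand side of each reaction is a single molecule with a new five-membered ring, `CC[C@:1]1(C2CC2)[S:9][N:2]=[C:5](C(F)(F)F)[O:8]1` and `CC[C@:1]1(C2CC2)[S:9][N:2]=[CH:5][O:8]1`. The ring runs C1, S9, N2, C5, O8 and back to C1. Two bonds are new on the right-hand side of both: C5-O8 and S9-C1. C5-N2, a triple bond on the left-hand side, is drawn double on the right-hand side. O8-C1 drops to a single bond. The two formal charges are gone. The one change between the members is the group on C5: a trifluoromethyl group in the trifluoromethyl member, a hydrogen atom in the hydrogen member. That group sits directly on an atom whose bonds change, on both sides: at the end of the chain on the left-hand side, and on the ring carbon C5 between N2 and O8 on the right-hand side.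

Reactants and products keep their gas-phase structures, and the solvent model is applied to these in a single-point calculation; only the medium changes; the reaction energies stay electronic and at B3LYP-D3(BJ)/def2-SVP; two reaction energies within 1.0 kcal/mol of each other are too close to call; otherwise the more negative one is named as the lower; right-hand side less left-hand side, taken between the separate, relaxed molecules of the two sides: that is either member's reaction energy.

In the gas phase the reaction energy of the trifluoromethyl member is -35.1 kcal/mol and that of the hydrogen member -30.9 kcal/mol; the difference comes to 4.2 kcal/mol, and the lower value belongs to the trifluoromethyl member.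

In a conductor-like polarizable continuum model of acetonitrile the trifluoromethyl member shows a reaction energy of -33.1 kcal/mol, the hydrogen member one of -26.1 kcal/mol; the difference comes to 7.0 kcal/mol, and the lower value belongs to the trifluoromethyl member.

The difference, the hydrogen member's reaction energy less the trifluoromethyl member's, is itself a reaction energy: that of a formal exchange, the hydrogen member's reaction run forwards and the trifluoromethyl member's run backwards.

The step from the gas phase to the conductor-like model of acetonitrile changes the reaction energy of the trifluoromethyl member by +2.0 kcal/mol and that of the hydrogen member by +4.8 kcal/mol; the difference was +4.2 kcal/mol and becomes +7.0 kcal/mol: a change of 2.8 kcal/mol.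

From 36 reactions of this class 38 pairs were formed and counted: this change of medium shifts a reaction energy by 4.8 kcal/mol and the difference within a pair by 1.6 kcal/mol, median sizes; in eight pairs out of ten the difference changes by at most 2.8 kcal/mol; a lower member can be named in the gas phase in 31 pairs: in the conductor-like model of acetonitrile the same member is lower in 29, the other in 1, and the call is too close in 1; this pair is part of that count.

For one more pair from the class, take the difference in the conductor-like model of acetonitrile to be its value in the gas phase: within 2.8 kcal/mol of that value eight times out of ten; the lower member stays the lower in 29 of 31 pairs that can be ranked; single reaction energies are shifted at least twice as much, 4.8 kcal/mol against 1.6 kcal/mol in the median; the accuracy of the continuum model is not what these counts test.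

Carried over unchanged, this pair's difference would be off by 2.8 kcal/mol, within the 2.8 kcal/mol allowed; the ranking is the same both times: the trifluoromethyl member lies lower in the gas phase and in the conductor-like model of acetonitrile.

How often such an estimate holds was counted on some computed cases of the class; for further cases it may hold less often.

On the same geometries the more reliable ωB97M-V/def2-TZVP gives gas-phase reaction energies of -43.8 kcal/mol for the trifluoromethyl member and -37.3 kcal/mol for the hydrogen member.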